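Which bonds change in this step, and what margin belongs on a further step of its class?

Start with what the drawing shows: `CC(C)(C)/[CH:6]=[CH:9]/[CH2:8][O:5][C:3](C(F)(F)F)=[NH:7]>>CC(C)(C)[C@@H:6]([CH:9]=[CH2:8])[NH:7][C:3](C(F)(F)F)=[O:5]`.

The step drawn here, read from left to right, is a [3,3]-sigmatropic rearrangement of an allylic imidate to an amide (the Overman type).

The reactant, `CC(C)(C)/[CH:6]=[CH:9]/[CH2:8][O:5][C:3](=[NH:7])C(F)(F)F`, is an imidate. C3 carries a trifluoromethyl group, a double bond to N7, which bears one hydrogen, and a single bond to O5. O5 is bonded to the methylene carbon C8, C8 is bonded to C9, and C9 is joined by a trans double bond to C6, which carries a tert-butyl group and one hydrogen.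

N7-C6 forms and O5-C8 breaks. In the same step C3-O5 rises to a double bond, N7-C3 drops to a single bond, C8-C9 rises to a double bond and C9-C6 drops to a single bond. At the saddle point the reacting atoms form a ring of six atoms, in a chair shape.

The product, `[CH2:8]=[CH:9][C@@H:6]([NH:7][C:3](=[O:5])C(F)(F)F)C(C)(C)C`, is a secondary amide. C3 is now a carbonyl carbon, and C6 is a stereocentre bearing the tert-butyl group, N7, a hydrogen and a vinyl group that ends in C8.

B3LYP-D3(BJ)/def2-SVP, gas phase, for energies, geometries and harmonic frequencies alike; in this class one molecule passes through the saddle point, and both barriers count from the reactant at its lowest located minimum. Vibrations keep half a quantum each even at absolute zero: the zero-point energy; its change on the way to the saddle point goes into the barrier. The electronic barrier of this step, 29.9 kcal/mol, becomes 28.5 kcal/mol with zero-point energy: the correction amounts to -1.4 kcal/mol. 226 steps of the class are counted: their median correction is -1.2 kcal/mol, and four of five run from -1.7 kcal/mol to -0.9 kcal/mol; this step's correction lies inside that range. With only the electronic barrier of a further step in hand: take off 1.2 kcal/mol, keep 0.5 kcal/mol as margin; at least four of five counted steps lay inside. Applied here the rule yields 28.7 kcal/mol, the calculation 28.5 kcal/mol; that leaves 0.2 kcal/mol, which is inside the margin.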